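Which bonds are made and which change in the step `C1C[C:2]([CH:5]=[CH2:8])=[CH:9]C1.CC(=O)[C:3]#[CH:6]>>CC(=O)[C:3]1=[CH:6][CH2:8][CH:5]=[C:2]2CCC[C@H:9]21`, and what are the molecules on its two sides?

The step drawn here, read from left to right, is a Diels-Alder reaction with an alkyne as the dienophile. Turning an acyl group about its bond to the alkyne carbon can give more than one saddle point, and only one of them is given here, so its barrier is not shown to be the lowest; in a check of twelve reactions of ester and ketone alkynes (b3lyp-d3bj with def2-svp, three starts each, one group turned) two or three were found, the next about as high as the lowest on ten.

C8-C6 and C9-C3 are the two bonds that have to be made; no atom leaves its partner, and every other change is a change of drawn bond order. One reactant is a five-membered carbocycle with a ring double bond, C2-C9, and a vinyl group, C8-C5, on C2. Its diene consists of C8, C5, C2 and C9 in that sequence, with C8 a methylene end and C9 a ring carbon bearing one hydrogen. The other reactant is a ketone with a terminal alkyne: C6 carries one hydrogen, and C3 carries an acetyl group. The product is a single ketone with two rings. A new six-membered ring contains C3, C6, C8, C5, C2 and C9, and it is fused to the five-membered ring along C2-C9. C2-C9 drops to a single bond, as does C8-C5, while C5-C2 rises to a double bond. C6-C3, drawn triple in the alkyne, is drawn double in the product. C8 is now a ring methylene between C6 and C5, and the product is drawn with one configuration at C9, which bears a hydrogen.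

The two levels differ in how the energy is computed, not in the structures: the geometries are those of B3LYP-D3(BJ)/def2-SVP; all energies are electronic energies in the gas phase; reaction energies are differences between the separate, relaxed molecules of the two sides. For this step the calculation gives a reaction energy of -68.2 kcal/mol at B3LYP-D3(BJ)/def2-SVP and of -59.7 kcal/mol at B3LYP-D3(BJ)/def2-TZVP: the reaction energy shifts by +8.5 kcal/mol. In this class, with 393 steps counted, the shift has a median of +7.1 kcal/mol, eight of ten from +5.3 kcal/mol to +9.3 kcal/mol; this step, one of those counted, lies inside that span. For a further step in this class, add 7.1 kcal/mol to its reaction energy at B3LYP-D3(BJ)/def2-SVP to estimate the one at B3LYP-D3(BJ)/def2-TZVP, give or take 2.2 kcal/mol (how far that span reaches from its median); the margin tells how well the one level can stand in for the other in this class, not how accurate either is. On this step: -68.2 kcal/mol plus 7.1 kcal/mol gives -61.1 kcal/mol; at B3LYP-D3(BJ)/def2-TZVP the calculation gives -59.7 kcal/mol; the two values lie 1.4 kcal/mol apart, inside the margin; the rule aside, 8.5 kcal/mol separates the value at B3LYP-D3(BJ)/def2-SVP from the value at B3LYP-D3(BJ)/def2-TZVP.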